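`O[C:9](O)=[O:2].C#[C:6][C:3](C)=O`

Which bonds have to be made and broken here? Look for C6-C9, C3-O2, C3-C6 and C9-O2 in the reaction as drawn: `O[C:9](O)=[O:2].C#[C:6][C:3](C)=O>>C#[C:6][C:9](O)(O)[O:2][C:3](C)=O`. This step is classed by the bonds that change in it: a carbon-carbon bond forms, a carbon-oxygen bond forms, a carbon-carbon bond breaks and a carbon-oxygen double bond becomes a single bond; the other members are steps that start from two molecules, taken from a public data set and computed anew, that share this pattern. In the steps of one class the same bonds change and the same ones share an atom; the members have at most 10 non-hydrogen atoms.

Now take the two molecules in turn. What is the left-hand one? It is carbonic acid: C9 is its carbon, with two hydroxyl groups and a double bond to O2. And its partner? That is methyl ethynyl ketone. C3 is the carbonyl carbon, bearing a methyl group and the carbonyl oxygen, and its third neighbour is C6, the inner carbon of the ethynyl group. C6 is triply bonded to a terminal carbon that carries one hydrogen.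

What has to happen between these two molecules? C3-C6 breaks: that is the bond between the carbonyl carbon and the ethynyl group. C6-C9 forms and joins the ethynyl group to the carbon of the acid. C3-O2 forms, and C9-O2 drops to a single bond. At the saddle point the reacting atoms C3, C6, C9 and O2 make up a ring of four atoms.

What is new in the product? C9 now bears the ethynyl group, two hydroxyl groups and O2. O2 bridges C9 and C3, and C3 holds O2 where C6 stood, so an acetyl group now sits on that oxygen.

The two barriers are taken from the separated molecules; one level serves throughout, B3LYP-D3(BJ)/def2-SVP, for geometries and harmonic frequencies too; free energies are for ideal gases at 1 atm each, 298.15 K; in this class two molecules meet at the saddle point. Three terms lead from the electronic barrier to the free energy of activation: zero-point energy, thermal enthalpy, and minus the temperature times the entropy, each as a change. This step's barrier is 54.6 kcal/mol in electronic energy and 67.2 kcal/mol in free energy: a correction of +12.6 kcal/mol. The entropy term alone comes to +13.3 kcal/mol: at the saddle point two molecules move as one unit, and free motion has turned into vibration. Among 72 steps of this class the correction runs from +11.1 kcal/mol to +15.2 kcal/mol in four cases of five, with +13.2 kcal/mol as its median; the step told here lies inside that range. For a further step of the class: its electronic barrier plus 13.2 kcal/mol, margin 2.1 kcal/mol: enough in at least four of five counted steps. Here: 67.8 kcal/mol by the sum, 67.2 kcal/mol by the calculation: 0.6 kcal/mol apart, inside the margin.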